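The step is drawn as `CCC[C:4]([CH:7]=[CH2:6])=[CH2:5].FC[CH:8]=[O:9]>>CCC[C:4]1=[CH:7][CH2:6][C@H:8](CF)[O:9][CH2:5]1`. In the diene `[CH2:6]=[CH:7][C:4](=[CH2:5])CCC` a propyl group sits on C4, which is bonded to both C5 and C7, while C5 and C6 are the two methylene ends. In the aldehyde `[O:9]=[CH:8]CF` a fluoromethyl group sits on the carbonyl carbon C8. As drawn, from left to right, this step is a hetero-Diels-Alder reaction of a diene with a heterodienophile. Two bonds form, C6-C8 and C5-O9. C4-C7 rises to a double bond. C6-C7 drops to a single bond, C4-C5 drops to a single bond, and C8-O9 drops to a single bond. The product `CCCC1=CC[C@H](CF)OC1` holds a six-membered ring.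

The forecaster reasoned that the fluoromethyl group should make C8 more electrophilic. It reasoned that the propyl group should raise the highest occupied orbital of the diene a little. It judged that closing O9 onto C5 would give the less favourable of the two orientations. It assumed that a carbonyl partner should face a barrier above that of an all-carbon cycloaddition. For the whole step, the forecaster reasoned that the carbonyl pi bond should be stronger than an alkene pi bond and that the new carbon-oxygen sigma bond should also be strong. It expected the reaction to be less exothermic than an all-carbon cycloaddition. It expected the new internal alkene to help keep the step downhill.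

For all that follows, unless the sentence names something else, read every energy as electronic energy at ωB97M-V/def2-TZVP on geometries from B3LYP-D3(BJ)/def2-SVP in the gas phase and every barrier as measured from the separated molecules. The transition state computed for this step is the exo one; the endo one lies lower in energy. The calculation places the saddle point at a barrier of 23.3 kcal/mol in electronic energy above the separated molecules at ωB97M-V/def2-TZVP//B3LYP-D3(BJ)/def2-SVP in the gas phase. The blind forecast of 27.0 kcal/mol for the barrier in electronic energy above the separated molecules at ωB97M-V/def2-TZVP//B3LYP-D3(BJ)/def2-SVP in the gas phase was 3.7 kcal/mol too high.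

Zero-point energy is the first term to enter, and the saddle point then stands at a barrier of 25.8 kcal/mol in electronic energy with zero-point energy above the separated molecules at ωB97M-V/def2-TZVP//B3LYP-D3(BJ)/def2-SVP in the gas phase. Enthalpy comes next, with a barrier of 24.6 kcal/mol in enthalpy above the separated molecules at ωB97M-V/def2-TZVP//B3LYP-D3(BJ)/def2-SVP in the gas phase. The free energy of activation is the free-energy difference between the saddle point and the separated molecules at a given temperature and standard state, the quantity that enters a rate expression. Here the calculation arrives at a barrier of 39.3 kcal/mol in free energy (harmonic, 1 atm) above the separated molecules at ωB97M-V/def2-TZVP//B3LYP-D3(BJ)/def2-SVP in the gas phase. The treatment of the low modes is the next choice, and it yields a barrier of 39.6 kcal/mol in free energy (low modes after Grimme, 1 atm) above the separated molecules at ωB97M-V/def2-TZVP//B3LYP-D3(BJ)/def2-SVP in the gas phase. The standard state is the remaining choice, which brings a barrier of 37.4 kcal/mol in free energy (harmonic, 1 M) above the separated molecules at ωB97M-V/def2-TZVP//B3LYP-D3(BJ)/def2-SVP in the gas phase. Its counterpart for the other treatment of the low modes is a barrier of 37.7 kcal/mol in free energy (low modes after Grimme, 1 M) above the separated molecules at ωB97M-V/def2-TZVP//B3LYP-D3(BJ)/def2-SVP in the gas phase.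

The step leads to the ring. The functional of the geometries gives a -23.1 kcal/mol reaction energy in electronic energy between the minima at the two ends of the path at B3LYP-D3(BJ)/def2-SVP in the gas phase. The single-point energies give a -24.1 kcal/mol reaction energy in electronic energy between the minima at the two ends of the path at ωB97M-V/def2-TZVP//B3LYP-D3(BJ)/def2-SVP in the gas phase. The calculation also holds a -31.1 kcal/mol reaction energy in electronic energy between the separate, relaxed molecules of the two sides at ωB97M-V/def2-TZVP//B3LYP-D3(BJ)/def2-SVP in the gas phase. The blind forecast of -21.0 kcal/mol for the reaction energy in electronic energy between the separate, relaxed molecules of the two sides at ωB97M-V/def2-TZVP//B3LYP-D3(BJ)/def2-SVP in the gas phase was 10.1 kcal/mol too high.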